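Start with the groups round the reacting atoms, as drawn: `COC(=O)[C@@H]1[C@@H]([N+](=O)[O-])[C@H:7]2[C:8](=O)[O:2][C@@H:6]1[CH:4]=[CH:9]2>>O=[C:8]=[O:2].COC(=O)[C@@H]1[C@@H]([N+](=O)[O-])[CH:7]=[CH:9][CH:4]=[CH:6]1`. As drawn, from left to right, this step is a retro-Diels-Alder loss of carbon dioxide from the bicyclic adduct of a 2-pyrone and an alkene. C7 carries one hydrogen and is bonded to the carbonyl carbon C8, to the alkene carbon C9 and to the ring carbon bearing the nitro group. C6 also carries one hydrogen and is bonded to the ring oxygen O2, to the alkene carbon C4 and to the ring carbon bearing the methyl ester group. The nitro-bearing and ester-bearing carbons are bonded to each other, and each holds one hydrogen. Three two-atom bridges therefore link C7 and C6: C8 with O2, C9 with C4, and the pair of substituted carbons. C8 carries a second oxygen as a carbonyl oxygen, outside the ring. C4 and C9 share the one carbon-carbon double bond of the reactant. In the step, C7-C8 breaks and C6-O2 breaks, which frees the C8 and O2 bridge as carbon dioxide. In that small molecule, O2-C8 rises to a double bond, and C8 bears two doubly bonded oxygens. The other product has a six-membered carbon ring with two new double bonds: C7-C9 rises to a double bond, C4-C6 rises to a double bond, and C9-C4 drops to a single bond between them. C7 and C6 now each bear one hydrogen and two ring neighbours. Gas phase, electronic energies, barriers from the reactant at its lowest located minimum; the geometries come from B3LYP-D3(BJ)/def2-SVP. 40.0 kcal/mol at M06-2X/def2-TZVP, 39.4 kcal/mol at ωB97M-V/def2-TZVP: this step's barrier moves by -0.6 kcal/mol between the two. Over 244 steps of the class, computed alike, that change has a median of -0.5 kcal/mol; its middle eight tenths run from -0.7 kcal/mol to -0.2 kcal/mol: this step lies inside that span. Take the barrier at M06-2X/def2-TZVP of a next step computed alike and add the median of its class; the barrier at ωB97M-V/def2-TZVP should lie within 0.3 kcal/mol of that: it held in eight of ten or more of these steps. Left as it stands, this step's 40.0 kcal/mol at M06-2X/def2-TZVP lies 0.6 kcal/mol from its barrier at ωB97M-V/def2-TZVP; once the median is added the distance is 0.1 kcal/mol (the sum: 39.5 kcal/mol): within the allowance. This step does not belong to the 244 steps counted.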